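Question: the allyl cyanate `COc1ccc([C@@H:2]([CH:3]=[CH2:5])[O:9][C:7]#[N:1])cc1` can rearrange to an allyl isocyanate with a Z or an E double bond; which bonds change, how far have they come at each transition state, and how high is each barrier?

Begin with what the two paths share. The starting structure carries, on the carbon C2, four things: a hydrogen, the methoxy-substituted phenyl ring, the vinyl group made of C3 and C5, and the cyanate oxygen O9. O9 is bonded to C7, and C7 holds a triple bond to the terminal nitrogen N1. Counting along the chain from N1 through C7, O9, C2 and C3 to C5 gives six atoms, and in both paths the reacting atoms form a ring of six atoms at the transition state. The list of bond changes is identical for both paths. N1-C5 forms. O9-C2 breaks. C2-C3 rises to a double bond, and C3-C5 drops to a single bond. Within the cyanate group, C7-O9 rises to a double bond and N1-C7 drops to a double bond, which turns the cyanate into an isocyanate now attached through nitrogen to the methylene carbon C5.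

The fork lies only in the geometry of the new C2-C3 double bond. The Z-alkene path reads `COc1ccc([C@@H:2]([CH:3]=[CH2:5])[O:9][C:7]#[N:1])cc1>>COc1ccc(/[CH:2]=[CH:3]\[CH2:5][N:1]=[C:7]=[O:9])cc1` and ends at `COc1ccc(/C=C\CN=C=O)cc1`. The E-alkene path reads `COc1ccc([C@H:2]([CH:3]=[CH2:5])[O:9][C:7]#[N:1])cc1>>COc1ccc(/[CH:2]=[CH:3]/[CH2:5][N:1]=[C:7]=[O:9])cc1` and ends at `COc1ccc(/C=C/CN=C=O)cc1`. The starting structures drawn for the two paths are mirror images, but either enantiomer can take either path. Three questions are open. Which of the two sigma bonds, the one that forms or the one that breaks, has come further at each saddle point? Where along the path does each saddle point lie? How high is each barrier, and how wide is the gap between them?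

For the bond changes a convention is needed: the charges are IAO charges and the bond orders are of Wiberg's kind, in the IAO basis, at B3LYP-D3(BJ)/def2-SVP. On the Z-alkene path, at the Z-alkene transition state, O9-C2 is further along than N1-C5, and O9-C2 has made 62% of its change in bond order at the Z-alkene transition state. On the E-alkene path, at the E-alkene transition state, N1-C5 is less advanced than O9-C2, and O9-C2 has made 57% of its change in bond order at the E-alkene transition state. As for the remaining descriptors of the reacting atoms, the two paths are about the same in the share of its change in bond order that N1-C5 has made, the charge on N1, the charge on O9, the charge on C2 and the charge on C5, all at the transition state. On the position of the saddle points, the transition state is early in both paths.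

Now the energies, for which energies are given in electronic energy at ωB97M-V/def2-TZVP//B3LYP-D3(BJ)/def2-SVP in the gas phase, unless something else is named, and a barrier is counted from the reactant at its lowest located minimum. The product side is taken up next, the two isocyanates being isomers that differ only at the double bond. In the calculation, the reaction energy in electronic energy between the separate, relaxed molecules of the two sides at ωB97M-V/def2-TZVP//B3LYP-D3(BJ)/def2-SVP in the gas phase on the Z-alkene path, -25.8 kcal/mol, is higher than that on the E-alkene path, -27.3 kcal/mol.

The barriers are counted from the common zero. The computed result is that from the Z-alkene path to the E-alkene path the barrier in electronic energy above the reactant at its lowest located minimum at ωB97M-V/def2-TZVP//B3LYP-D3(BJ)/def2-SVP in the gas phase goes down by 3.8 kcal/mol, from 18.1 kcal/mol to 14.3 kcal/mol. How does the comparison look at the level of the geometries themselves? There, the barrier in electronic energy above the reactant at its lowest located minimum at B3LYP-D3(BJ)/def2-SVP in the gas phase on the E-alkene path, 8.9 kcal/mol, is lower than that on the Z-alkene path, 11.8 kcal/mol.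

The verdict on the fork: the E-alkene path is favoured over the Z-alkene path, of the paths computed.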